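Take a look at the board. The first reaction is `C[N:4]=[C:13]=O.C=[C:9](C)[C:8](=O)O>>C=[C:9](C)[C:13](=O)[N:4](C)[C:8](=O)O`, and the second reaction is `[H]/[N:2]=[CH:3]/C.O[CH2:6][CH:14]1N[CH2:5]1>>C[CH:3]([NH2:2])[CH2:5]N/[CH:14]=[CH:6]\O`. Read the labels with care: you will need them from here on.

Start with the first reaction. What goes in? On the left you have methyl isocyanate: a methyl group on N4, N4 double-bonded to C13, and C13 double-bonded to an oxygen. Its partner is methacrylic acid. There C9 carries three things: a terminal methylene joined by a double bond, a methyl group, and C8, the carbon of the carboxylic acid group, with its doubly bonded oxygen and its hydroxyl group.

Two bonds form and one breaks. C13-C9 forms, joining the isocyanate carbon to the carbon that bears the methylene. N4-C8 forms, joining the isocyanate nitrogen to the acid carbon. C8-C9 breaks, which parts the acid group from the carbon that held it. N4-C13 drops to a single bond. Walk around these four bonds and you come back to where you began: N4, C13, C9, C8. At the transition state the reacting atoms form a ring of four atoms.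

What stands on the right is one molecule. C9 keeps its methylene and its methyl group, and its new neighbour is C13, which keeps its oxygen as a carbonyl group. N4 now has three carbon neighbours: the carbon of its methyl group, C13 and C8. The acid group has kept both its oxygens and now sits on nitrogen. Read along the chain and you see an insertion: the unit of C13 and N4 stands between C9 and C8. Every hydrogen in this drawing stays on the atom that carried it at the start, on the two methyl groups, on the methylene and on the hydroxyl group. The calculation locates the saddle point that joins these two sides.

The level is ωB97M-V/def2-TZVP on geometries from B3LYP-D3(BJ)/def2-SVP in the gas phase throughout; each barrier is counted from the separated molecules. Zero-point and thermal terms come from a frequency calculation at B3LYP-D3(BJ)/def2-SVP, at 298.15 K. The first reaction's barrier in kcal/mol: electronic energy 60.7; with zero-point energy 60.3; enthalpy 59.8; free energy (harmonic, 1 atm) 73.3; free energy (low modes after Grimme, 1 M) 71.3.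

Now the second reaction. What goes in this time? On one side stands a small imine: N2 is double-bonded to C3, N2 bears one hydrogen, and C3 bears one hydrogen and a methyl group. On the other side stands an aziridine, a ring of three atoms: C14, C5 and a nitrogen with one hydrogen. C5 is the ring methylene. C14 carries a side chain, C6, which holds a hydroxyl group and two hydrogens, one of them named H6.

Here two bonds form and two break. C3-C5 forms, tying the imine carbon to the ring methylene. N2-H6 forms, and H6 now sits on the imine nitrogen. C5-C14 breaks, and the ring opens there. C6-H6 breaks, taking H6 off the side chain. C6-C14 rises to a double bond. C3-N2 drops to a single bond. Follow the reacting atoms around and you pass C3, N2, H6, C6, C14 and C5, then arrive at C3 again: at the transition state they form a ring of six atoms, with H6 as one of its members.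

The right-hand side is again one molecule, this time an open chain. C3 now bears its methyl group, its hydrogen, C5 and an amino group built on N2, which has two hydrogens. C5 is bound to the former ring nitrogen, which keeps its hydrogen and its bond to C14. C14 and C6 share the new double bond, and the hydroxyl group stays on C6, which gives an enol carried on nitrogen. The three-membered ring is gone. Here too the calculation locates one saddle point between the two sides.

The second reaction's barrier in kcal/mol: electronic energy 65.0; with zero-point energy 63.3; enthalpy 62.8; free energy (harmonic, 1 atm) 75.4; free energy (low modes after Grimme, 1 M) 73.7.

Look at the left side of each drawing: a dot stands between two separate molecules, and to the right of the arrow there is one. Moving the standard state from 1 atm to 1 M lowers both free-energy barriers by 1.9 kcal/mol at 298.15 K (RT ln 24.46): in each reaction two molecules become one saddle point. What is left of the last step once the standard state is set aside, about -0.1 in the first reaction and about +0.1 kcal/mol in the second, is the low modes' treatment after Grimme.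

Now lay the two drawings next to each other and read them atom by atom. The starting molecules of the first reaction hold no ring, and the second reaction brings in a ring of three atoms. The first drawing holds one nitrogen and three oxygens, the second two nitrogens and one oxygen. Each reaction begins with a double bond between carbon and nitrogen and ends with that pair singly bound. Each makes a new carbon-carbon bond and breaks an old one. The first reaction ends with a new carbon-nitrogen bond, the second with a new bond from nitrogen to hydrogen. Seen side by side, in the second reaction a hydrogen is among the atoms whose bonds form or break, in the first reaction none is; both start from two molecules and end as one; the two are paired because their electronic barriers lie within 5.0 kcal/mol, their heavy atoms within three, they share no molecule and are not of one class. In electronic energy the second reaction's barrier is the higher by 4.3 kcal/mol, in free energy (low modes after Grimme, 1 M) by 2.4 kcal/mol: the gap has shrunk by 1.9 kcal/mol. Zero-point energy gives +1.3, the step to enthalpy 0.0, the step to free energy +0.9 and the last step -0.3 kcal/mol to the first reaction's barrier less the second's: in sum +1.9 kcal/mol, from -4.3 kcal/mol in electronic energy to -2.4 kcal/mol in free energy (low modes after Grimme, 1 M); a plus raises the first reaction's barrier against the second's. Of the four steps zero-point energy moves the gap most; in 57 of every 100 pairs of this kind (a hydrogen at the changing bonds in one reaction alone; both from two molecules to one) drawn as this one is, computed alike, in which one step leads at all, the same step leads. Zero-point energy shifts the second reaction's barrier by -1.7 and the first reaction's by -0.4 kcal/mol; 1.3 kcal/mol lies between the two steps, and the lower one is the second reaction's.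

In the second reaction, C6-H6 sits on the side chain of the aziridine, on the carbon that bears the hydroxyl group, right next to the ring atom C14. With the hydrogens of both drawings counted, above 2,500 cm-1 the first reaction has nine modes in the two separate molecules and nine at the saddle point, the second twelve and eleven; in both the first count equals the number of bonds to hydrogen atoms; the second reaction has one such mode fewer at its saddle point and one bond to hydrogen that breaks, C6-H6; the first reaction has none fewer and none that breaks. Everything else in each reaction stands apart from the stretches of those bonds to hydrogen, and of the two zero-point steps the modes above 2,500 cm-1 give +0.2 in the first reaction and -3.8 kcal/mol in the second, 4.0 kcal/mol apart, the lower in the second reaction; all other modes together give -0.6 in the first and +2.1 kcal/mol in the second. The second reaction carries one hydrogen from carbon to nitrogen, and in this pair, as in 67 of 100 of its kind, the lower zero-point step is that of the reaction with a hydrogen among the atoms whose bonds form or break; here every pair of the kind is counted, whichever step leads, and only the two zero-point steps are compared. Stretches of bonds to hydrogen make up the modes above 2,500 cm-1; the second reaction's saddle point has one such stretch fewer than the two separate molecules, that of the bond to hydrogen that breaks, and that stretch's zero-point energy comes off the barrier; of the 4.0 kcal/mol that the modes above 2,500 cm-1 put between the two zero-point steps, all other modes together take back 2.7 kcal/mol.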